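Two groups hang on the ring at the left of this drawing, and they are what a synthetic chemist reads off straight away: `FC(F)[c:7]1[n:2][n:9][n:5](-c2ccccc2)[n:1]1>>FC(F)[C:7]#[N+:1][N-:5]c1ccccc1.[N:2]#[N:9]`. C7 carries a difluoromethyl group, a carbon with two fluorines and one hydrogen. N5 carries a phenyl group, joined to the nitrogen directly through a ring carbon. The other three atoms of the ring, N1, N2 and N9, carry no group at all. The ring in the starting material has five atoms, one carbon and four nitrogens. As drawn, from left to right, this step is a loss of dinitrogen from a 2,5-disubstituted tetrazole to a nitrile imine.

Now follow the atoms from left to right. Going round the ring from C7 one meets N2, N9, N5, N1 and then C7 again. Two bonds break in this step: C7-N2 breaks, and N5-N9 breaks. These two cuts flank the pair N2 and N9, which leaves the ring as one small molecule, dinitrogen. In that molecule N9-N2 rises to a triple bond.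

What stays behind is an open chain. Read along it, there is the difluoromethyl group on C7, then N1, then N5, then the phenyl group. C7-N1 rises to a triple bond in this chain. As drawn, N1 carries a formal positive charge and N5 a formal negative charge, so the chain holds both charges on neighbouring nitrogens and is neutral overall.

Counting neighbours gives the same account atom by atom. C7 has three neighbours on the left and two on the right: the carbon of its difluoromethyl group and N1. N5 also goes from three neighbours to two, and keeps its phenyl group and N1. N1 keeps both of its neighbours, and the change there is in the bonding to C7. N2 and N9 each go from two neighbours to one, and each ends up bonded to the other alone. Both groups stay on the atoms that carried them, and the phenyl ring is untouched. One molecule goes in and two come out.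

Counted from the minimum at the reactant end of the path, the energies are electronic, at B3LYP-D3(BJ)/def2-SVP in the gas phase; how far a bond has come is measured by the share made of its change in Wiberg bond order from end to end of the path. 40.3 kcal/mol is the barrier, +17.9 kcal/mol the reaction energy. The saddle point has C7-N2 at 1.77 Å (bond order 0.53) and N5-N9 at 2.30 Å (bond order 0.25). The 278 steps of its class, computed alike, have a median of 68% for how far the two breaking bonds have come at the saddle point, and eight of ten lie between 67% and 71%; here it is 71% on the mean: this step lies at the upper edge of that span, within a point of its end. Up to a reaction energy of +19.6 kcal/mol, their median, these steps make up the less uphill half, with saddle points at a median of 68%; the other half at 68%: within a point of each other: in this class the two halves do not part; this step is of the less uphill half. Three classes, computed alike and ordered by their median reaction energies, each with that median and, behind it, the median of how far the bonds have come at its saddle points: 286 steps of the kind a [4+2] cycloaddition of an alpha-oxoketene with an alkyne to a 4H-pyran-4-one: -58.4 kcal/mol, 24%; 43 steps of the kind an uncatalysed four-centre hydrosilylation of carbon dioxide: -12.1 kcal/mol, 49%; this step's own class, 278 steps: +19.6 kcal/mol, 68%. Eight of ten or more of the steps of this step's class keep within 3 points of its median; allow for as much on a next step of the class.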